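`CO[C:6]1=[CH:7][C@@H:5]2[O:4][C:2](=O)[C@H:3]1[C:10](C(F)(F)F)=[C:9]2C>>CO[c:6]1[cH:7][cH:5][c:9](C)[c:10](C(F)(F)F)[cH:3]1.O=[C:2]=[O:4]`

`CO[C:6]1=[CH:7][C@H:5]2[O:4][C:2](=O)[C@@H:3]1[C:10](OC)=[C:9]2C>>CO[c:6]1[cH:7][cH:5][c:9](C)[c:10](OC)[cH:3]1.O=[C:2]=[O:4]`

Taken from left to right as drawn, the one reaction is a retro-Diels-Alder loss of carbon dioxide from the bicyclic adduct of a 2-pyrone and an alkyne and so is the other.

One change separates the two structures: C10 carries a trifluoromethyl group in the trifluoromethyl member and a methoxy group in the methoxy member. The methoxy on C6 belongs to both, so the methoxy member has two of them.

Left-hand side, in each member: one bicyclic molecule with bridgeheads C3 and C5. Three two-atom bridges join them: C2 and O4, with a carbonyl oxygen on C2; C6 and C7, joined by a double bond; C10 and C9, also joined by a double bond.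

Right-hand side, in each member: two molecules. C3, C6, C7, C5, C9 and C10 make up a benzene ring, and C2 and O4 are now in carbon dioxide.

Bond changes, the same for both members: C3-C2 and C5-O4 break. O4-C2 rises to a double bond. C3-C6, C3-C10, C7-C5 and C5-C9 are single bonds on the left-hand side and ring bonds of the benzene ring on the right-hand side. C6-C7 and C10-C9 are double bonds on the left-hand side and ring bonds of that ring on the right-hand side. No pair of atoms apart on the left-hand side is joined on the right-hand side.

The changed group stands on C10 on both sides. On the left-hand side, C10 is next to C3, which is an end of the breaking bond C3-C2, and C9 stands between C10 and C5. On the right-hand side, the group is a ring substituent between C3 and C9.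

Right-hand side less left-hand side, taken between the separate, relaxed molecules of the two sides: that is either member's reaction energy; lower means more negative or less positive, and a lower member is named only where the two differ by more than 1.0 kcal/mol; in the solvent model no structure is relaxed again: reactants and products stand as optimised in the gas phase; the four reaction energies are electronic energies, computed at B3LYP-D3(BJ)/def2-SVP.

In the gas phase the reaction energy of the trifluoromethyl member is -43.7 kcal/mol and that of the methoxy member -46.6 kcal/mol; the methoxy member's reaction energy is the lower of the two, by 2.9 kcal/mol.

The reaction energies in a conductor-like polarizable continuum model of acetonitrile are -40.1 kcal/mol (the trifluoromethyl member) and -43.5 kcal/mol (the methoxy member): the methoxy member is lower in reaction energy by 3.4 kcal/mol.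

The difference, the methoxy member's reaction energy less the trifluoromethyl member's, is what a formal exchange would cost or give: the methoxy member's reaction forwards together with the trifluoromethyl member's backwards.

The step from the gas phase to the conductor-like model of acetonitrile changes the reaction energy of the trifluoromethyl member by +3.6 kcal/mol and that of the methoxy member by +3.1 kcal/mol; the difference reads -2.9 kcal/mol in the gas phase and -3.4 kcal/mol in the conductor-like model of acetonitrile and so changes by 0.5 kcal/mol.

For 326 pairs from 245 reactions of the class, 0.3 kcal/mol is the median size of a difference's change, 3.1 kcal/mol that of a reaction energy's shift; in eight pairs out of ten the change is 0.5 kcal/mol or less; of 247 pairs with a lower member in the gas phase, that member is still the lower in the conductor-like model of acetonitrile in 234, the other one in none, and the call is too close in 13; this pair is part of that count.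

If a further pair from the class is to be judged, estimate the difference in the conductor-like model of acetonitrile by the one in the gas phase; eight times out of ten the two lie within 0.5 kcal/mol; the lower member stays the lower in 234 of 247 pairs that can be ranked; the 0.3 kcal/mol of a difference compares with 3.1 kcal/mol for a reaction energy on its own: at least double; the accuracy of the continuum model is not what these counts test.

This pair's own difference changes by 0.5 kcal/mol between the two settings, within the rule's 0.5 kcal/mol; in the gas phase as in the conductor-like model of acetonitrile, the lower reaction energy belongs to the methoxy member.

How often such an estimate holds was counted on some computed cases of the class; for further cases it may hold less often.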